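When these two molecules join, which new bond changes first along the path? A careful answer begins with the structures: `[CH:4]#[N+:2][NH-:6].CC(C)N(C)[C:5]#[N:3]>>CC(C)N(C)[c:5]1[nH:6][n:2][cH:4][n:3]1`.

The step drawn here, read from left to right, is a 1,3-dipolar cycloaddition of a nitrile imine to a nitrile.

Partner A is `[CH:4]#[N+:2][NH-:6]`, which bears N2, C4 and N6, and partner B is `CC(C)N(C)[C:5]#[N:3]`, which bears N3 and C5. The drawing settles what must be made. Two bonds form, C4-N3 and N6-C5, and a ring of five atoms closes through C5, N6, N2, C4 and N3. In partner A, N2 carries a formal plus charge, N6 carries a formal minus charge and a hydrogen, and C4 carries a hydrogen and a triple bond to N2. In partner B, C5 is triple-bonded to N3 and joined to a nitrogen bearing a methyl and an isopropyl group.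

What does the drawing leave open? It leaves open how the two new bonds share the path, and the saddle point has to be examined next. At the transition state the reacting atoms form a ring of five atoms. The optimised structure has C4-N3 at 1.95 Å and N6-C5 at 2.63 Å at the transition state.

How much bonding stands behind those distances? The charges are IAO charges and the bond orders are of Wiberg's kind, in the IAO basis, at B3LYP-D3(BJ)/def2-SVP. Here the bond order of N6-C5 at the transition state, 0.11, is smaller than that of C4-N3, 0.37. Counted as progress, C4-N3 stands at 28% of its change in bond order at the transition state, and N6-C5 stands at 9% of its change in bond order. And the sequence? Along the path C4-N3 changes before N6-C5.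

What has become of the two triple bonds drawn in the reactants? The calculation has a bond order of 2.01 for C4-N2 at the transition state and a bond order of 2.48 for N3-C5.

Where between the two ends does this point lie? On average the two forming bonds stand at 18% of their change in bond order, and the transition state is early. Is there any intermediate to account for? In the calculation, the path runs in one stage.

Only now can the cost be asked about. The level is ωB97M-V/def2-TZVP//B3LYP-D3(BJ)/def2-SVP in the gas phase and the energies are given in electronic energy, unless something else is named; a barrier is counted from the complex of the two partners. The climb comes out as a 15.3 kcal/mol barrier in electronic energy above the complex of the two partners at ωB97M-V/def2-TZVP//B3LYP-D3(BJ)/def2-SVP in the gas phase.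

Which partner pays for the bending? The electronic distortion energy of partner A at B3LYP-D3(BJ)/def2-SVP in the gas phase, 16.0 kcal/mol, is larger than that of partner B, 2.2 kcal/mol. What does the contact between the bent partners return? The 16.0 kcal/mol of electronic energy to distort partner A, the 2.2 kcal/mol of electronic energy to distort partner B and the electronic interaction energy of -12.6 kcal/mol between them add up to the barrier of 5.6 kcal/mol in electronic energy above the separated molecules at B3LYP-D3(BJ)/def2-SVP in the gas phase.

Where does the step end? The path closes with a reaction energy in electronic energy between the minima at the two ends of the path at ωB97M-V/def2-TZVP//B3LYP-D3(BJ)/def2-SVP in the gas phase that comes to -79.7 kcal/mol.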